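`Cc1onc(-c2ccc(Cl)cc2)c1[CH:8]=[O:5].[FeH2:3]<-1<-2(<-[P](CC[NH:4]2CC[P:6]1(C)C)(C)C)<-[C-]#[O+]`

The organic partner comes first, an aldehyde: C8 carries O5 and a hydrogen, and it is bound to a carbon of a five-membered isoxazole ring. That carbon sits between a ring carbon with a methyl group and a ring carbon with a para-chlorophenyl group. I write the step down: `Cc1onc(-c2ccc(Cl)cc2)c1[CH:8]=[O:5].[FeH2:3]<-1<-2(<-[P](CC[NH:4]2CC[P:6]1(C)C)(C)C)<-[C-]#[O+]>>Cc1onc(-c2ccc(Cl)cc2)c1[CH2:8][O-:5].[FeH+:3]<-1<-2(<-[P](CC[NH:4]2CC[P:6]1(C)C)(C)C)<-[C-]#[O+]`.

The step is the shift of a hydride from a pincer complex of iron to a carbonyl group, as far as the ion pair. At the start the two drawn molecules lie together as a single complex. The origin of both energies and geometries is the neural network potential OrbMol v2. Now I read the metal. The ligands of Fe3 at the start include carbon monoxide and an amine pincer with two dimethylphosphino arms. H3a and H3b are bound to Fe3 as well, and H4 is bound to N4. Two-carbon chains tie N4 to the phosphorus atoms, P6 among them, and each chain closes a five-membered ring through Fe3. By the drawing, C8-H3a forms, and Fe3-H3a breaks. In the drawing, H3b stays on Fe3 and H4 stays on N4, while O5 ends with a negative charge and Fe3 with a positive one.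

The drawing leaves me questions. How far has H3a travelled at the transition state? Does O5 reach H4 on the way? What becomes of H3a and Fe3 at the end? Which spin state do the points carry?

I take the shape first. Bond lengths at the start and the end are left out, as too few were checked. C8-H3a is 1.61 Å in the transition state, and Fe3-H3a reads 1.64 Å at the transition state. At the transition state O5···H4 comes to 2.01 Å, and N4-H4 is 1.03 Å at the transition state. O5-C8 is 1.25 Å in the transition state. Then I check the metal frame. Fe3-H3b comes to 1.54 Å in the transition structure, and Fe3-N4 is 2.07 Å at the saddle. Fe3-P6 is 2.19 Å in the transition structure. Now the last point. It is not drawn, but at the end H3a is still held by Fe3 as well. The step ends at an ion pair, in which O5 is held by H4 on N4.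

I turn to the energies. OrbMol v2 aims to copy ωB97M-V/def2-TZVPD, and a small network trained at this level on like steps corrected the electronic energies. All three points were computed with paired spins, as a singlet. Numbers mean gas-phase electronic energy, counted from the first minimum. Going forward, I read a 4.9 kcal/mol barrier. Just one starting conformer and arrangement of the partners was followed. The end lies 1.4 kcal/mol above the start, and I read an activation barrier of 3.5 kcal/mol for the way back. Zero-point energy is not part of the electronic energies, while a hydrogen moves in this step. The other steps of the cycle were not calculated.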